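A: Start with what the forecaster had. It saw the ring `C[C:3]1=[CH:4][O:5][C:6]1=O`, the two products `C[C:3]#[CH:4]` and `O=[C:6]=[O:5]`, and the list of bonds that change. It saw no energy, no length and no optimised geometry.

B: And the drawing itself?

A: A ring of four atoms, C3, C4, O5 and C6. C3 carries a methyl group, and C6 carries the carbonyl oxygen. C6-C3 breaks and C4-O5 breaks. C3-C4 goes from a double bond to the triple bond of the alkyne, and O5 leaves with C6 in the carbon dioxide.

B: How did it argue toward a barrier?

A: The forecaster reasoned that opening the small ring and making a very stable triatomic product should release much energy. It expected the climb to be correspondingly easy. It also expected a transition state shifted toward the reactant side, with both breaking bonds only moderately stretched.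

B: Both stretched alike?

A: The forecaster thought that C4-O5 was the weaker and more polar of the two. It reasoned that the carbonyl group on C6 could take up negative charge on oxygen, while C3 and its methyl group would relieve positive character at C4. It therefore expected C4-O5 to be the longer of the two at the transition state.

B: Then the geometry. Where does the carbon-carbon bond begin?

A: The optimised ring has a C6-C3 distance of 1.51 Å at the reactant end of the path, and the saddle point has a C6-C3 distance of 1.78 Å at the transition state. On that length, the forecast of 1.75 Å for C6-C3 is 0.03 Å shorter than the calculated value and counts as a hit.

B: And the bond to oxygen?

A: Its starting value is a C4-O5 distance of 1.41 Å at the reactant end of the path, and at the top of the path the calculation finds a C4-O5 distance of 2.07 Å at the transition state. The forecast of 2.00 Å for C4-O5 is 0.07 Å shorter than the calculated value and counts as a hit.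

B: Lengths say where the atoms are. How far have the bonds themselves changed?

A: A convention is needed here: charges are IAO charges and bond orders are Wiberg bond orders in the IAO basis, at B3LYP-D3(BJ)/def2-SVP. In those terms C6-C3 has made 47% of its change in bond order at the transition state, and C4-O5 has made 74% of its change in bond order. For the pair, the two breaking bonds have made 60% of their change in bond order on average.

B: What of the two bonds that gain order?

A: The saddle point carries a C6-O5 bond order of 1.46 and a C3-C4 bond order of 2.18. The four reacting atoms form a ring of four there, and the path runs in one stage.

B: Which brings up the place of the saddle point along the path.

A: The blind forecast that the transition state would be early does not hold: the saddle point is late.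

B: Now energies. Which convention?

A: This one: unless something else is named, an energy here is an electronic energy at ωB97M-V/def2-TZVP on geometries from B3LYP-D3(BJ)/def2-SVP in the gas phase, and a barrier is counted from the minimum at the reactant end of the path. For the overall change the computed result is a -15.4 kcal/mol reaction energy in electronic energy between the minima at the two ends of the path at ωB97M-V/def2-TZVP//B3LYP-D3(BJ)/def2-SVP in the gas phase.

B: Does the height of the climb depend on the functional?

A: Two other values stand beside the main one. The geometry level itself yields a barrier of 40.3 kcal/mol in electronic energy above the minimum at the reactant end of the path at B3LYP-D3(BJ)/def2-SVP in the gas phase. A second single-point energy leads to a barrier of 44.5 kcal/mol in electronic energy above the minimum at the reactant end of the path at M06-2X/def2-TZVP//B3LYP-D3(BJ)/def2-SVP in the gas phase.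

B: And the value to be judged?

A: That is a barrier of 43.0 kcal/mol in electronic energy above the minimum at the reactant end of the path at ωB97M-V/def2-TZVP//B3LYP-D3(BJ)/def2-SVP in the gas phase. Against it, the blind forecast of 27.0 kcal/mol for the barrier in electronic energy above the minimum at the reactant end of the path at ωB97M-V/def2-TZVP//B3LYP-D3(BJ)/def2-SVP in the gas phase lies 16.0 kcal/mol under the calculated value.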